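Which bonds have to be made and broken in `C[C:6](=[O:9])[CH:7]=[C:10]=[O:8].CS[C:2]#[C:5]C>>CS[c:2]1[c:10](=[O:8])[cH:7][c:6](C)[o:9][c:5]1C`?

The step drawn here, read from left to right, is a [4+2] cycloaddition of an alpha-oxoketene with an alkyne to a 4H-pyran-4-one. Two bonds have to be made: O9-C5 and C10-C2. No bond has to be broken outright. On the left stand two molecules. One is an open chain: C6 carries a methyl group and O9 as its carbonyl oxygen, C7 between C6 and C10 bears one hydrogen, and C10 is the ketene carbon, double-bonded to both C7 and O8. The other is an alkyne, with C2 triple-bonded to C5; C2 bears a methylthio group and C5 a methyl group. On the right stands one molecule, a six-membered ring that runs C2, C10, C7, C6, O9, C5. O9 is the ring oxygen, bonded to C6 and C5, and C10 is a ring ketone carbon carrying O8. The O9-C6 bond drops to a single bond, and C6-C7 rises to a double bond. C7-C10 drops to a single bond. The triple bond C5-C2 drops to a double bond.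

Reaction energies are differences between the separate, relaxed molecules of the two sides; one set of geometries, optimised at B3LYP-D3(BJ)/def2-SVP, serves both levels; electronic energies in the gas phase are used throughout. The reaction energy of this step is -63.6 kcal/mol at B3LYP-D3(BJ)/def2-SVP, -57.1 kcal/mol at ωB97M-V/def2-TZVP: a shift of +6.5 kcal/mol. For this class (277 counted steps), the same change of level shifts the reaction energy by +6.0 kcal/mol in the median, by +4.5 kcal/mol to +7.2 kcal/mol in eight of ten; among those counted, this step lies inside that span. For a further step of this class, the class's rule gives that step's reaction energy at ωB97M-V/def2-TZVP as the one at B3LYP-D3(BJ)/def2-SVP plus 6.0 kcal/mol, give or take 1.5 kcal/mol, that span's farthest reach from its median; that margin is on the change of level alone. Applied to this step, the rule turns -63.6 kcal/mol into -57.6 kcal/mol (plus 6.0 kcal/mol); the calculation at ωB97M-V/def2-TZVP has -57.1 kcal/mol, a gap of 0.5 kcal/mol, inside the margin.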